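What is the barrier of this retro step, and which of its several quotable values is meant by that word? In the reactant `CO[C@:2]12[CH:10]=[CH:6][C@H:9]([O:8][C:4]1=O)[CH:7]=[C:11]2OC`, the bridgehead C2 carries a methoxy group and is bonded to C4, the carbonyl carbon of the ester bridge. A second methoxy group sits on C11, the neighbour of C2. The other bridgehead, C9, carries a hydrogen and O8, the ring oxygen of that ester bridge. C10 and C6 make up one carbon bridge with a double bond, and C7 and C11 make up another.

As drawn, the reaction is `CO[C@:2]12[CH:10]=[CH:6][C@H:9]([O:8][C:4]1=O)[CH:7]=[C:11]2OC>>CO[c:2]1[cH:10][cH:6][cH:9][cH:7][c:11]1OC.O=[C:4]=[O:8]`. As drawn, from left to right, this step is a retro-Diels-Alder loss of carbon dioxide from the bicyclic adduct of a 2-pyrone and an alkyne. Two bonds break, C2-C4 and C9-O8. The six carbons C2, C10, C6, C9, C7 and C11 end up in the benzene ring of the product, while C4 and O8 leave in carbon dioxide.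

How high is the saddle point? Does its height change with the kind of energy, and with the point from which it is counted? The count needs a convention: unless something else is named, an energy here is an electronic energy at ωB97M-V/def2-TZVP on geometries from B3LYP-D3(BJ)/def2-SVP in the gas phase, and a barrier is counted from the reactant at its lowest located minimum. On this footing the step faces a barrier in electronic energy above the reactant at its lowest located minimum at ωB97M-V/def2-TZVP//B3LYP-D3(BJ)/def2-SVP in the gas phase that comes to 16.6 kcal/mol.

Zero-point energy is the first correction, and the step then has a barrier in electronic energy with zero-point energy above the reactant at its lowest located minimum at ωB97M-V/def2-TZVP//B3LYP-D3(BJ)/def2-SVP in the gas phase that comes to 15.2 kcal/mol. For the same move, going from electronic energy to electronic energy with zero-point energy at B3LYP-D3(BJ)/def2-SVP in the gas phase lowers the barrier, counted from the reactant at its lowest located minimum, by 1.4 kcal/mol. Enthalpy comes next, with a barrier in enthalpy above the reactant at its lowest located minimum at ωB97M-V/def2-TZVP//B3LYP-D3(BJ)/def2-SVP in the gas phase that comes to 15.2 kcal/mol. Free energy brings a barrier in free energy (harmonic, 1 atm) above the reactant at its lowest located minimum at ωB97M-V/def2-TZVP//B3LYP-D3(BJ)/def2-SVP in the gas phase that comes to 15.4 kcal/mol. On the geometry method, going from electronic energy to free energy (harmonic, 1 atm) at B3LYP-D3(BJ)/def2-SVP in the gas phase lowers the barrier, counted from the reactant at its lowest located minimum, by 1.2 kcal/mol. The treatment of the low modes is the next choice, and the step has a barrier in free energy (low modes after Grimme, 1 atm) above the reactant at its lowest located minimum at ωB97M-V/def2-TZVP//B3LYP-D3(BJ)/def2-SVP in the gas phase that comes to 15.2 kcal/mol.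

For dissolved species, the standard state of a free energy is the reference concentration at which each species is counted. With this second standard state, the harmonic treatment has a barrier in free energy (harmonic, 1 M) above the reactant at its lowest located minimum at ωB97M-V/def2-TZVP//B3LYP-D3(BJ)/def2-SVP in the gas phase that comes to 15.4 kcal/mol. The other treatment of the low modes has a barrier in free energy (low modes after Grimme, 1 M) above the reactant at its lowest located minimum at ωB97M-V/def2-TZVP//B3LYP-D3(BJ)/def2-SVP in the gas phase that comes to 15.2 kcal/mol.

From where is the barrier counted? One molecule stands on the left of the reaction. The same saddle point also carries a barrier in electronic energy above the minimum at the reactant end of the path at ωB97M-V/def2-TZVP//B3LYP-D3(BJ)/def2-SVP in the gas phase that comes to 15.6 kcal/mol.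

Where does the step lead? The step has a -56.8 kcal/mol reaction energy in electronic energy between the minima at the two ends of the path at B3LYP-D3(BJ)/def2-SVP in the gas phase. It also has a -50.2 kcal/mol reaction energy in electronic energy between the minima at the two ends of the path at ωB97M-V/def2-TZVP//B3LYP-D3(BJ)/def2-SVP in the gas phase.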